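`C/[CH:3]=[CH:8]/[CH:4]=[CH2:5].O=C1OC(=O)[CH:6]=[CH:1]1>>C[C@H:3]1[CH:8]=[CH:4][CH2:5][C@@H:1]2C(=O)OC(=O)[C@H:6]12`

`O=[N+]([O-])/[CH:3]=[CH:8]/[CH:4]=[CH2:5].O=C1OC(=O)[CH:6]=[CH:1]1>>O=C1OC(=O)[C@@H:6]2[C@@H:3]([N+](=O)[O-])[CH:8]=[CH:4][CH2:5][C@H:1]12`

As drawn, from left to right, either reaction is a Diels-Alder reaction.

The methyl member and the nitro member share one partner, maleic anhydride: a five-membered ring of two carbonyl carbons, one ring oxygen and the two alkene carbons C1 and C6. They also share a four-carbon diene backbone, C3, C8, C4 and C5, with double bonds at C8-C3 and C5-C4 and a methylene end at C5. In both, two bonds form: C5-C1 and C3-C6. No bond breaks outright. C5-C4, C8-C3 and C1-C6 each drop to a single bond, and C4-C8 rises to a double bond. The one group that is changed sits on C3: a methyl group in the methyl member, and a nitro group, joined through its nitrogen, in the nitro member. C3 is thus itself an atom that gains a bond. Each product is a cyclohexene ring made of C3, C8, C4, C5, C1 and C6, with its double bond at C4-C8, fused at C1-C6 to the intact anhydride ring. The methyl or nitro group stays on C3, a ring carbon now bonded to C6.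

One set of geometries, from B3LYP-D3(BJ)/def2-SVP, serves both levels; a barrier means, for both members, the height above the separated molecules; no lower barrier is named where the two lie within 1.0 kcal/mol; electronic energy and the gas phase apply to every barrier here. Each member's transition state is the exo one; the endo paths are not compared here.

At B3LYP-D3(BJ)/def2-SVP, the methyl member has a barrier of 5.8 kcal/mol and the nitro member one of 11.5 kcal/mol; the gap is 5.7 kcal/mol, and the lower barrier is the methyl member's.

At ωB97M-V/def2-TZVP one finds a barrier of 13.1 kcal/mol for the methyl member and of 18.6 kcal/mol for the nitro member: the methyl member has the lower barrier, by 5.5 kcal/mol.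

Set against B3LYP-D3(BJ)/def2-SVP, ωB97M-V/def2-TZVP moves the methyl member's barrier by +7.3 kcal/mol and the nitro member's by +7.1 kcal/mol; the nitro member's barrier less the methyl member's makes a gap of +5.7 kcal/mol before the change and of +5.5 kcal/mol after, a move of 0.2 kcal/mol.

Across 3,504 counted pairs of 3,747 reactions in this class, a single barrier moves by a median of 6.8 kcal/mol, the gap of a pair by a median of 0.4 kcal/mol, signs left aside; eight of ten gaps stay within 0.8 kcal/mol; among the 2,050 pairs with a called gap at B3LYP-D3(BJ)/def2-SVP the order is the same at ωB97M-V/def2-TZVP for 1,708, the other way round for 3 and too close to call for 339; this pair is among those counted.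

Should a further pair of this class come up, the estimate of the gap at ωB97M-V/def2-TZVP is the gap at B3LYP-D3(BJ)/def2-SVP, to within 0.8 kcal/mol in eight cases of ten; a single barrier is another matter: its median move, 6.8 kcal/mol, is at least twice the gap's, 0.4 kcal/mol; these numbers leave aside how near either level comes to the truth.

For this pair the gap's move is 0.2 kcal/mol: within the 0.8 kcal/mol that covers eight cases of ten; and the order stands: the lower barrier is the methyl member's at B3LYP-D3(BJ)/def2-SVP and at ωB97M-V/def2-TZVP.

How often such an estimate holds was counted on some computed cases of the class; for further cases it may hold less often.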